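The isopropyl member is `CC(C)[C@H:5]([CH:8]=[CH2:7])[N+:2](C)(C)[O-:9]>>CC(C)/[CH:5]=[CH:8]/[CH2:7][O:9][N:2](C)C`, and the dimethoxymethyl member is `COC(OC)[C@H:5]([CH:8]=[CH2:7])[N+:2](C)(C)[O-:9]>>COC(OC)/[CH:5]=[CH:8]/[CH2:7][O:9][N:2](C)C`.

The two reactions drawn here belong to one class: read from left to right, each is a [2,3]-Meisenheimer rearrangement of an allylic amine oxide.

Both reactions start from the same core: a tertiary amine oxide in which N2 carries two methyl groups, the oxygen O9 and the carbon C5, with a formal positive charge on N2 and a formal negative charge on O9. Besides N2, C5 holds one hydrogen, the group that varies and a vinyl group, whose double bond joins C8 to the terminal methylene carbon C7. In both members, the C7-O9 bond forms and the C5-N2 bond breaks. C8-C5 rises to a double bond, and C7-C8 drops to a single bond. The one changed group stands directly on C5, an atom that loses a bond. The isopropyl member has an isopropyl group there, attached through a carbon bearing two methyl groups. The dimethoxymethyl member has a dimethoxymethyl group there, attached through a carbon bearing two methoxy groups. The products carry no formal charges. In each, N2 holds two methyl groups and remains bonded to O9, O9 is bonded to C7, and the new double bond is drawn trans, with the varied group on C5.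

The level B3LYP-D3(BJ)/def2-SVP and the gas phase apply to every barrier here; which barrier is the lower is said only for gaps over 1.0 kcal/mol; both members' barriers are counted from the reactant at its lowest located minimum; both kinds of energy are computed on one set of geometries, optimised at B3LYP-D3(BJ)/def2-SVP, with the harmonic frequencies from there; a free energy here means 298.15 K and an ideal gas at 1 atm for every molecule.

In electronic energy one finds a barrier of 10.8 kcal/mol for the isopropyl member and of 8.9 kcal/mol for the dimethoxymethyl member; between the two lies a gap of 1.9 kcal/mol, the dimethoxymethyl member being the lower.

For the isopropyl member the barrier in free energy is 9.6 kcal/mol, for the dimethoxymethyl member it is 8.6 kcal/mol; with 1.0 kcal/mol between the two, the barriers are too close to call.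

The barriers move by -1.2 kcal/mol for the isopropyl member and by -0.3 kcal/mol for the dimethoxymethyl member between electronic energy and free energy: the gap (the dimethoxymethyl member's barrier less the isopropyl member's) goes from -1.9 kcal/mol to -1.0 kcal/mol and so moves by 0.9 kcal/mol.

Across 128 counted pairs of 81 reactions in this class, by size, the median move is 1.2 kcal/mol for a barrier and 0.5 kcal/mol for a gap, and eight gaps of ten move by 0.9 kcal/mol or less; the order that is called in electronic energy, in 64 pairs, stands in free energy in 54, is turned round in none and is too close to call in 10; this pair is one of those counted.

For a further pair of this class, the gap in electronic energy carries over to free energy as it is, within 0.9 kcal/mol in eight cases of ten; against a gap's 0.5 kcal/mol, a barrier's own median move is 1.2 kcal/mol: twice as much or more; how true the harmonic treatment is lies outside these numbers.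

This pair's gap moves by 0.9 kcal/mol, within the allowance of 0.9 kcal/mol; the pair's order, called in electronic energy, comes too close to call in free energy.

How often such an estimate holds was counted on some computed cases of the class; for further cases it may hold less often.

The electronic barriers are better taken from ωB97M-V/def2-TZVP, which on the same geometries gives 20.1 kcal/mol for the isopropyl member and 19.9 kcal/mol for the dimethoxymethyl member. By those values the two barriers are too close to rank.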